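What the forecaster could see: the two structures, the list of bonds that change, the level, the medium and the question. What it could not see: any number from the calculation. So start where it started, with the drawing.

The step as drawn is `C#[C:2]/[N+:8]([O-:6])=[CH:9]\C>>C#[C:2][O:6]/[N:8]=[CH:9]/C`. On the left, C2 is the inner carbon of a terminal alkyne and is bonded to N8. N8 carries a formal plus charge, O6 carries a formal minus charge, and N8 is double-bonded to C9, which bears a methyl group. On the right, C2 is bonded to O6, O6 is joined to N8, N8 is still double-bonded to C9, and the formal charges are gone. So O6-C2 forms and N8-C2 breaks: the alkynyl group moves from nitrogen to oxygen within one molecule. O6-N8 is drawn as a single bond on both sides and C9-N8 as a double bond on both sides, so the drawing alone says nothing about those two.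

The forecaster pictured a concerted migration over three centres. It expected C2 to slide across the nitrogen-oxygen bond while staying partly bonded to both atoms. The forecaster reasoned that the triangle of C2, N8 and O6 would force C2 roughly midway between the two heteroatoms. That geometry should give a central transition state. Both bonds should be stretched at that point, with N8-C2 somewhat shorter than O6-C2. The forecaster argued that bridging a short nitrogen-oxygen bond would be costly. It thought the alkynyl group would lower that cost without removing it. The compact alkyne carbon and its triple bond should be able to carry the electron density during the move.

Now to the saddle point in the calculation. The path has a single stage, and the transition state has a single imaginary frequency of 563i cm-1. Two shares describe the motion at that point. Of the stretching of the two forming and breaking bonds in the imaginary mode, N8-C2 makes up 76%; of the stretching of the two forming and breaking bonds in the imaginary mode, O6-C2 makes up 24%.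

Next the lengths, bond by bond, beginning with the one that breaks. The path opens with an N8-C2 distance of 1.39 Å at the reactant end of the path, and the saddle point has an N8-C2 distance of 1.52 Å at the transition state. The forecast of 1.80 Å for N8-C2 came out 0.28 Å too long.

For the bond that forms, look from the product side: the path ends at an O6-C2 distance of 1.30 Å at the product end of the path, and the saddle point has an O6-C2 distance of 1.46 Å at the transition state. The forecast of 1.95 Å for O6-C2 came out 0.49 Å too long. The guess that N8-C2 would be shorter than O6-C2 at the transition state did not hold.

How much bonding is there at that point? Here by bond order is meant the Wiberg bond order in the IAO basis, by charge the IAO charge, at B3LYP-D3(BJ)/def2-SVP. The two bonds that carry the move show a bond order of 0.74 for O6-C2 at the transition state and a bond order of 0.67 for N8-C2. The other two bonds on the list show a bond order of 1.02 for O6-N8 and a bond order of 1.77 for C9-N8. In percentage terms, O6-C2 stands at 62% of its change in bond order, and N8-C2 stands at 35% of its change in bond order. On average the two forming and breaking bonds stand at 49% of their change in bond order. As for the look of the transition state, the blind forecast that the transition state would be central holds: this is a central transition state.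

The charges on C2, N8 and O6 come next, each beside its reactant value. For N8, the calculation has 0.28 e on N8 at the reactant end of the path against 0.12 e on N8 at the transition state. For the migrating carbon, the pair is 0.04 e on C2 at the reactant end of the path against 0.16 e on C2 at the transition state. For the oxygen, -0.48 e on O6 at the reactant end of the path stands against -0.29 e on O6 at the transition state.

That leaves the energy, which I kept for the end of these notes. Energies are given in electronic energy at M06-2X/def2-TZVP//B3LYP-D3(BJ)/def2-SVP in the gas phase, unless something else is named, and a barrier is counted from the minimum at the reactant end of the path. Over the whole step, the calculation has a reaction energy in electronic energy between the minima at the two ends of the path at M06-2X/def2-TZVP//B3LYP-D3(BJ)/def2-SVP in the gas phase that comes to -12.6 kcal/mol. The climb to the transition state comes out as a 47.6 kcal/mol barrier in electronic energy above the minimum at the reactant end of the path at M06-2X/def2-TZVP//B3LYP-D3(BJ)/def2-SVP in the gas phase. The blind forecast of 29.0 kcal/mol for the barrier in electronic energy above the minimum at the reactant end of the path at M06-2X/def2-TZVP//B3LYP-D3(BJ)/def2-SVP in the gas phase came out 18.6 kcal/mol too low.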